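We start from what sits on the reacting atoms in `C[CH:6]=[N+:4]=[N-:1].COC[CH:2]=[C:3](C)C>>COC[C@@H:2]1[C@H:6](C)[N:4]=[N:1][C:3]1(C)C`. On the diazo side, C6 carries one methyl group and one hydrogen. It is bound to N4, and N1 stands at the end of the chain. On the alkene, C2 carries a methoxymethyl group and one hydrogen, while C3 carries two methyl groups. Two bonds must form, C6-C2 and N1-C3. C6-N4 and C2-C3 each drop to a single bond. The drawn product holds a ring of five atoms: C2, C6, N4, N1 and C3.

As drawn, from left to right, this step is a 1,3-dipolar cycloaddition of a diazo compound to an alkene.

Before any number, we hear out a forecaster who worked blind. The forecaster reasoned that this alkene carried only alkyl and alkoxymethyl groups. It reasoned that the alkene offered no conjugating acceptor to the filled orbital of the diazo compound. One would then expect a large frontier gap and a barrier above that of an acrylate-type partner. The forecaster judged that the two methyl groups on C3 and the one on C6 would make the transition state somewhat tight. The forecaster reasoned that the step traded two pi bonds for two new sigma bonds. That trade should clearly release energy. It thought that losing the stabilisation of the diazo group would temper the gain. The new quaternary carbon beside a methine carbon should temper it as well.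

Now we turn to the numbers. Unless something else is named, an energy here is an electronic energy at ωB97M-V/def2-TZVP on geometries from B3LYP-D3(BJ)/def2-SVP in the gas phase and a barrier is counted from the separated molecules.

The climb to the saddle point comes out as a 15.2 kcal/mol barrier in electronic energy above the separated molecules at ωB97M-V/def2-TZVP//B3LYP-D3(BJ)/def2-SVP in the gas phase. The blind forecast of 22.0 kcal/mol for the barrier in electronic energy above the separated molecules at ωB97M-V/def2-TZVP//B3LYP-D3(BJ)/def2-SVP in the gas phase was 6.8 kcal/mol too high.

That figure treats the nuclei as standing still, so we now go through the other kinds of energy in turn. Zero-point energy is the vibrational energy that a molecule keeps even in its lowest state. With that term in place, we stand at a 16.6 kcal/mol barrier in electronic energy with zero-point energy above the separated molecules at ωB97M-V/def2-TZVP//B3LYP-D3(BJ)/def2-SVP in the gas phase.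

Enthalpy is the next kind on the board, and it brings us to a 15.7 kcal/mol barrier in enthalpy above the separated molecules at ωB97M-V/def2-TZVP//B3LYP-D3(BJ)/def2-SVP in the gas phase. For the same comparison on the geometry level, at B3LYP-D3(BJ)/def2-SVP in the gas phase, enthalpy in place of electronic energy moves the barrier, counted from the separated molecules, by 0.5 kcal/mol: the two values count as about the same.

Free energy takes us to a 30.4 kcal/mol barrier in free energy (harmonic, 1 atm) above the separated molecules at ωB97M-V/def2-TZVP//B3LYP-D3(BJ)/def2-SVP in the gas phase. On the geometry level, at B3LYP-D3(BJ)/def2-SVP in the gas phase, free energy (harmonic, 1 atm) in place of electronic energy raises the barrier, counted from the separated molecules, by 15.2 kcal/mol.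

Treating the low modes after Grimme, we arrive at a 30.2 kcal/mol barrier in free energy (low modes after Grimme, 1 atm) above the separated molecules at ωB97M-V/def2-TZVP//B3LYP-D3(BJ)/def2-SVP in the gas phase.

The standard state is the final thing we vary, and it leaves us with a 28.5 kcal/mol barrier in free energy (harmonic, 1 M) above the separated molecules at ωB97M-V/def2-TZVP//B3LYP-D3(BJ)/def2-SVP in the gas phase. With the Grimme treatment as well, we land on a 28.3 kcal/mol barrier in free energy (low modes after Grimme, 1 M) above the separated molecules at ωB97M-V/def2-TZVP//B3LYP-D3(BJ)/def2-SVP in the gas phase.

Where does the step lead?

The geometry level has a reaction energy that comes to -29.2 kcal/mol in electronic energy between the minima at the two ends of the path at B3LYP-D3(BJ)/def2-SVP in the gas phase.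

The path ends with a reaction energy that comes to -38.2 kcal/mol in electronic energy between the minima at the two ends of the path at ωB97M-V/def2-TZVP//B3LYP-D3(BJ)/def2-SVP in the gas phase.

The two sides show a reaction energy that comes to -42.9 kcal/mol in electronic energy between the separate, relaxed molecules of the two sides at ωB97M-V/def2-TZVP//B3LYP-D3(BJ)/def2-SVP in the gas phase.

The blind forecast of -33.0 kcal/mol for the reaction energy in electronic energy between the separate, relaxed molecules of the two sides at ωB97M-V/def2-TZVP//B3LYP-D3(BJ)/def2-SVP in the gas phase was 9.9 kcal/mol too high.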